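We start at the board with the groups on the reacting atoms, and here is the step as drawn: `C/[N+:1]([CH2-:9])=[CH:4]\c1ccccc1.FC(F)[C:8]#[CH:3]>>C[N:1]1[CH2:9][C:8](C(F)F)=[CH:3][C@H:4]1c1ccccc1`. Partner A is `[CH2-:9]/[N+:1](C)=[CH:4]/c1ccccc1`, which bears N1, C4 and C9, and partner B is `[CH:3]#[C:8]C(F)F`, which bears C3 and C8. In partner A, N1 carries a methyl group and a formal positive charge. C9 next to it is a bare methylene end with a formal negative charge. C4 on the other side of N1 carries a phenyl ring and one hydrogen, and a double bond joins it to N1. In partner B, a triple bond joins C3 and C8. C8 carries the difluoromethyl group, and C3 carries a hydrogen.

The step drawn here, read from left to right, is a 1,3-dipolar cycloaddition of an azomethine ylide to an alkyne.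

Which bonds change? Two bonds form, C4-C3 and C9-C8. No bond breaks in the drawing. The product has C3-C8 as a double bond, and C4-N1 and C9-N1 as single bonds. The ring we end with has five members, with N1 in it and the phenyl ring on C4.

What could one say from these structures alone? The forecaster reasoned that the difluoromethyl group would pull the alkyne toward electron-poor character. It reasoned that the terminal C3 would be the open, electrophilic carbon of the alkyne. The forecaster thought that C8 would be shielded by the difluoromethyl group. C4 should then reach C3 with ease, and C9 should have to push past that group. The forecaster concluded that C4-C3 would be the shorter and more advanced bond at the transition state, with C9-C8 the longer. The forecaster judged that an ylide lacking strong stabilising groups should meet a low barrier with such an alkyne.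

Now we go to the transition state, where the reacting atoms form a ring of five atoms. The optimised structure has C4-C3 at 2.52 Å and C9-C8 at 2.52 Å at the transition state. The forecast of 2.25 Å for C4-C3 turned out 0.27 Å too short. On the other new bond, the forecast of 2.45 Å for C9-C8 turned out 0.07 Å too short, which counts as a hit.

The bond orders are of Wiberg's kind, in the IAO basis and the charges are IAO charges, at B3LYP-D3(BJ)/def2-SVP. How far has each new bond come? C4-C3 stands at 16% of its change in bond order at the transition state, and C9-C8 stands at 15% of its change in bond order. As to the balance between the two, the blind forecast that C4-C3 would be further along than C9-C8 at the transition state does not hold: at the transition state, C4-C3 and C9-C8 are about equally far along. This is an early transition state, and the path has a single stage. What of the bonds that were drawn as multiple? The same structure has a bond order of 2.66 for C3-C8 at the transition state, beside a bond order of 1.30 for C4-N1 and a bond order of 1.36 for C9-N1.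

Which partner gives electrons? Partner A has given up 0.16 e of charge at the transition state, and partner B has taken up 0.16 e of charge at the transition state. For the frontier orbitals, the gap from the HOMO of partner A to the LUMO of partner B at B3LYP-D3(BJ)/def2-SVP, 4.2 eV, is smaller than the gap from the HOMO of partner B to the LUMO of partner A at B3LYP-D3(BJ)/def2-SVP, 7.4 eV.

We turn to energies. The setting, unless another is named: electronic energy, ωB97M-V/def2-TZVP//B3LYP-D3(BJ)/def2-SVP, the gas phase, with a barrier measured from the complex of the two partners. What does it cost to bend each partner into shape? Here the electronic distortion energy of partner A at B3LYP-D3(BJ)/def2-SVP in the gas phase, 3.9 kcal/mol, and that of partner B, 4.6 kcal/mol, are about the same. Against that cost stands an electronic interaction energy of -15.9 kcal/mol between the two distorted partners at the transition state at B3LYP-D3(BJ)/def2-SVP in the gas phase.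

How high is the barrier, then? The calculation gives a barrier that comes to 1.6 kcal/mol above the complex of the two partners, in electronic energy at ωB97M-V/def2-TZVP//B3LYP-D3(BJ)/def2-SVP in the gas phase. The blind forecast of 6.0 kcal/mol for the barrier in electronic energy above the complex of the two partners at ωB97M-V/def2-TZVP//B3LYP-D3(BJ)/def2-SVP in the gas phase turned out 4.4 kcal/mol too high. And where does the step end? The path closes with a reaction energy that comes to -85.7 kcal/mol between the minima at the two ends of the path, in electronic energy at ωB97M-V/def2-TZVP//B3LYP-D3(BJ)/def2-SVP in the gas phase.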